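`COc1cccc([S@:7](=O)[O:1][C:8](C)(C)[C:9]#[CH:2])c1`

C2-S7 has to be made and C8-O1 has to be broken in `COc1cccc([S@:7](=O)[O:1][C:8](C)(C)[C:9]#[CH:2])c1>>COc1cccc([S:7](=O)([CH:2]=[C:9]=[C:8](C)C)=[O:1])c1`. As drawn, from left to right, this step is a [2,3] rearrangement of a propargyl sulfinate to an allenyl sulfone.

The starting material is a sulfinate ester of a tertiary propargylic alcohol. S7 is a stereocentre, and it bears an aryl ring with a methoxy group meta to the sulfur, a doubly bonded oxygen with no label, and O1. O1 links S7 to C8, which bears two methyl groups and no hydrogen. C8 is also joined to C9, the inner carbon of a terminal alkyne, and C2 is the outer alkyne carbon, with the one hydrogen. In the reactant, S7 and C2 are joined only through the chain of O1, C8 and C9.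

At the saddle point, S7, O1, C8, C9 and C2 form a ring of five atoms.

In the product, the new C2-S7 bond ties the carbon chain to sulfur through its former alkyne end. O1-S7 rises to a double bond, S7 now carries two doubly bonded oxygens and is a sulfone sulfur, and its stereocentre is gone. C9-C8 rises to a double bond, and C2-C9, triple in the reactant, is a double bond here. The three carbons make an allene, with the sulfonyl group and one hydrogen on C2 and the two methyl groups on C8.

The geometries come from B3LYP-D3(BJ)/def2-SVP; the barriers, electronic energies in the gas phase, count from the reactant at its lowest located minimum. The barrier of this step: 31.8 kcal/mol at M06-2X/def2-TZVP; 30.2 kcal/mol at ωB97M-V/def2-TZVP; the move, -1.6 kcal/mol. The median move among 85 steps of its class computed alike is -2.7 kcal/mol; eight of ten of those steps lie between -3.8 kcal/mol and -1.9 kcal/mol: this step lies over the upper end of that span. The barrier at ωB97M-V/def2-TZVP of a next step computed alike is estimated by its barrier at M06-2X/def2-TZVP with the class's median added, give or take 1.1 kcal/mol: it held in eight of ten or more of these steps. Left as they are, this step's two barriers are 1.6 kcal/mol apart; once the median is added the distance is 1.1 kcal/mol (the sum: 29.1 kcal/mol): within the allowance; the allowance is the longer of the span's two sides from the median, so a step beyond the end nearer the median can still lie within the allowance. None of the 85 steps counted is this step.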